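`CCC(=O)[c:7]1[n:5][n:11][cH:6][n:4][n:2]1.[CH:9]#[CH:1]`

A propanoyl group sits on C7 of the ring, its carbonyl carbon bonded directly to that ring atom, and a hydrogen sits on C6: `CCC(=O)[c:7]1[n:5][n:11][cH:6][n:4][n:2]1.[CH:9]#[CH:1]>>CCC(=O)[C@@:7]12[N:5]=[N:11][C@@H:6]([N:4]=[N:2]1)[CH:1]=[CH:9]2`.

The step drawn here, read from left to right, is a Diels-Alder reaction of an azine with an alkyne.

What are the two molecules on the left? The azine is a six-membered ring of four nitrogens and two carbons, with two nitrogens lying between C7 and C6 on each path round the ring. The alkyne is ethyne: C9 and C1 are joined by a triple bond, and each bears one hydrogen.

What stands on the right? One bicyclic molecule, with C7 and C6 as its bridgeheads, joined by three bridges of two atoms each: N5-N11, N2-N4 and C9-C1. Every ring in this product has six members.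

Which bonds are new? Two, C7-C9 and C6-C1, each running from a carbon of the azine to a carbon of the alkyne. None of the drawn bonds breaks.

Which bonds change their order as drawn? C9-C1 drops from a triple to a double bond. N5-N11 and N2-N4 each rise to a double bond. C7-N5, C7-N2, N11-C6 and N4-C6 each drop to a single bond. C7 and C6 end with four single bonds each.

The level is B3LYP-D3(BJ)/def2-SVP in the gas phase, for geometries and harmonic frequencies too; for both reaction energies the reactant side's energy is taken off the product side's: a difference between the separate, relaxed molecules of the two sides; the class is one in which two molecules become one.

The electronic reaction energy of this step, -46.1 kcal/mol, becomes -42.2 kcal/mol with zero-point energy: the correction amounts to +3.9 kcal/mol.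

The correction is a change in zero-point energy, the energy that every vibration keeps even at absolute zero: two molecules end as one, so free motion has turned into further vibrations, and the product side holds more zero-point energy.

For the 30,156 computed steps of whatever class in which two molecules become one, the largest with 28 non-hydrogen atoms, the middle one of the corrections is +4.5 kcal/mol; four in five stay between +3.4 kcal/mol and +5.6 kcal/mol; without a class to go by, the rule by the count of molecules gives the estimate: the electronic reaction energy plus 4.5 kcal/mol, with a margin of 1.1 kcal/mol. That count is mostly of cycloadditions, though, and a whole class of any kind can lie outside its margin.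

In this class by itself 182 steps are counted: a median correction of +3.5 kcal/mol, with four in five from +3.0 kcal/mol to +3.9 kcal/mol; this step lies at the upper end of that range.

The class's own rule puts the reaction energy with zero-point energy of a further step of the class at its electronic reaction energy plus 3.5 kcal/mol, margin 0.5 kcal/mol, that range's farthest reach from its median, which covers at least four in five of the counted steps; the margins told here describe the correction's spread, not the reaction energy's accuracy.

The rule by the count of molecules, worked on this step, gives -41.6 kcal/mol where the calculation has -42.2 kcal/mol: 0.6 kcal/mol apart, inside that rule's margin of 1.1 kcal/mol.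

With the class known, -46.1 kcal/mol plus 3.5 kcal/mol comes to -42.6 kcal/mol, which leaves 0.4 kcal/mol to the computed -42.2 kcal/mol, inside the class's margin of 0.5 kcal/mol; on this step the class's rule is the closer of the two.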